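The forecaster thought the terminal alkene looked plain. It should get no electronic help from an activating group.

The step as drawn runs `CC(=O)O/[CH:5]=[CH:4]/[CH:1]=[CH:2]/COC[CH:7]=[CH2:6]>>CC(=O)O[C@H:5]1[CH2:6][C@@H:7]2COC[C@H:2]2[CH:1]=[CH:4]1`. The step drawn here, read from left to right, is an intramolecular Diels-Alder reaction.

Read the left side starting from the acetoxy group. The oxygen of that group sits on C5, C5 is double-bonded to C4, C4 is singly bonded to C1, and C1 is double-bonded to C2. Those four carbons make up the diene. From C2 a chain of three atoms, a carbon, the ether oxygen and another carbon, leads to C7, and C7 is double-bonded to the methylene end C6. The ether oxygen stands between two methylene groups. Two bonds form, C2-C7 and C5-C6. C1-C4 rises to a double bond, while C2-C1, C4-C5 and C7-C6 each drop to a single bond. The product is a six-membered carbon ring fused to a five-membered ring that holds the ether oxygen. The acetoxy group stays on C5, which now has C4 on one side and C6 on the other. The two rings meet at C2-C7, and on this path the ring fusion is trans.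

The forecaster reasoned that the tether would help a little by keeping the reacting ends near each other. It thought the barrier should still be that of an unactivated thermal reaction. The forecaster argued that a trans ring fusion on so short a tether would cost extra energy. That cost would come on top of the plain thermal barrier.

For the new bonds, the forecaster mistakenly expected the acetoxy oxygen to make C5 the more reactive end of the diene, whereas such a donor makes the far end, C2, more nucleophilic. It also expected the plain alkene to keep the two forming bonds fairly close in length. The short tether should hold C2 and C7 together. The forecaster concluded that C2-C7 would be somewhat shorter than C5-C6. It pictured a transition state lying roughly midway along the path.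

Now the height of the climb. Unless something else is named, barriers are counted from the minimum at the reactant end of the path and given in electronic energy, in the gas phase, at ωB97M-V/def2-TZVP//B3LYP-D3(BJ)/def2-SVP. On the geometries optimised at B3LYP-D3(BJ)/def2-SVP, the saddle point's and those of the minima on both sides, the barrier in electronic energy above the minimum at the reactant end of the path in the gas phase comes to 16.9 kcal/mol at B3LYP-D3(BJ)/def2-SVP, 19.8 kcal/mol at M06-2X/6-311+G(d,p), 18.9 kcal/mol at M06-2X/6-31G(d), 20.4 kcal/mol at ωB97X-D/def2-SVP and 21.2 kcal/mol at ωB97M-V/def2-TZVP. The blind forecast of 29.0 kcal/mol for the barrier in electronic energy above the minimum at the reactant end of the path at ωB97M-V/def2-TZVP//B3LYP-D3(BJ)/def2-SVP in the gas phase proved 7.8 kcal/mol too high.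

Would a solvent move the climb? Two continuum treatments give a plain answer for the two media tried. Going from the gas phase to the SMD (solvation model based on density) continuum model of toluene at B3LYP-D3(BJ)/def2-SVP, in electronic energy, moves the barrier, counted from the reactant at its lowest located minimum, by 0.0 kcal/mol: the two values count as about the same. Going from the gas phase to the SMD (solvation model based on density) continuum model of acetonitrile at B3LYP-D3(BJ)/def2-SVP, in electronic energy, moves the barrier, counted from the reactant at its lowest located minimum, by 0.3 kcal/mol: the two values count as about the same.

What does the whole step release? The calculation arrives at a -41.3 kcal/mol reaction energy at ωB97M-V/def2-TZVP//B3LYP-D3(BJ)/def2-SVP in the gas phase, in electronic energy, between the minima at the two ends of the path.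

Next comes the saddle point itself, and the two bonds that the whole step is about. Take the bond at the tether end of the diene. The optimised structure has C2-C7 measuring 2.16 Å at the transition state. The forecast of 2.20 Å for C2-C7 proved 0.04 Å too long, which counts as a hit. The bond at the acetoxy end has C5-C6 measuring 2.30 Å. The forecast of 2.32 Å for C5-C6 proved 0.02 Å too long, which counts as a hit. Side by side, C2-C7 at the transition state, 2.16 Å, is shorter than C5-C6, 2.30 Å. For comparison, the finished bonds show C2-C7 measuring 1.53 Å at the product end of the path and C5-C6 measuring 1.54 Å.

Distances are one way of looking at the saddle point, and electrons are another. Bond orders are Wiberg bond orders in the IAO basis and charges are IAO charges, at B3LYP-D3(BJ)/def2-SVP. The two new bonds show a bond order of 0.36 for C2-C7 at the transition state and a bond order of 0.34 for C5-C6. Along the diene chain the structure has a bond order of 1.39 for C1-C4, a bond order of 1.46 for C2-C1 and a bond order of 1.46 for C4-C5. The alkene shows a bond order of 1.52 for C7-C6.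

Set against the whole journey from one end of the path to the other, C2-C7 has made 36% of its change in bond order, and C5-C6 has made 34% of its change in bond order. On average the two forming bonds stand at 35% of their change in bond order. At the transition state, C2-C7 and C5-C6 are about equally far along, and the calculation adds a synchronicity of 0.97 at the transition state. The path has a single stage. The blind forecast that the transition state would be central does not hold: the transition state is early.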